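`O=c1o[cH:1][cH:8][cH:2][cH:6]1.[CH:3]#[CH:7]>>O=C1O[C@H:1]2[CH:8]=[CH:2][C@@H:6]1[CH:3]=[CH:7]2`

`O=c1o[cH:1][cH:8][cH:2][cH:6]1.FC(F)(F)c1ccc([C:3]#[CH:7])cc1>>O=C1O[C@H:1]2[CH:8]=[CH:2][C@@H:6]1[C:3](c1ccc(C(F)(F)F)cc1)=[CH:7]2`

Each of the two reactions drawn here, read from left to right, is a Diels-Alder reaction of a 2-pyrone with an alkyne.

The single change between the two structures sits on the alkyne: the hydrogen member has a hydrogen on C3, and the 4-(trifluoromethyl)phenyl member has a benzene ring there, bound through one ring carbon, with a trifluoromethyl group on the ring carbon opposite. C3 is a reacting atom, one that gains a bond, so the group stands directly on the reaction site. The other alkyne carbon, C7, carries a hydrogen in both members.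

The partner is the same pyrone in both reactions: a six-membered ring of five carbons and one oxygen, with a carbonyl group on the carbon beside the ring oxygen. C1 is the ring carbon bound to the ring oxygen, C6 is bound to the carbonyl carbon, and C8 and C2 lie between them.

Two bonds form, C6-C3 and C1-C7, and none breaks. C6-C2 and C8-C1 each drop to a single bond, C2-C8 rises to a double bond, and C3-C7 goes from a triple bond to a double bond.

Each product is a bicyclic lactone with C1 and C6 as bridgeheads. Three bridges link them: the ring oxygen with the carbonyl carbon, the alkene C8 and C2, and the alkene C3 and C7.

Both members' barriers are counted from the separated molecules; which barrier is the lower is said only for gaps over 1.0 kcal/mol; the numbers compared are electronic energies at B3LYP-D3(BJ)/def2-SVP; one set of geometries, from the gas phase, serves both media.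

In the gas phase the calculation gives 19.6 kcal/mol for the hydrogen member and 17.5 kcal/mol for the 4-(trifluoromethyl)phenyl member; the 4-(trifluoromethyl)phenyl member's is the lower by 2.1 kcal/mol.

In a conductor-like polarizable continuum model of toluene the barrier is 20.1 kcal/mol for the hydrogen member and 18.1 kcal/mol for the 4-(trifluoromethyl)phenyl member, a gap of 2.0 kcal/mol with the 4-(trifluoromethyl)phenyl member as the lower.

With the change of medium the hydrogen member's barrier moves by +0.5 kcal/mol and the 4-(trifluoromethyl)phenyl member's by +0.6 kcal/mol: the gap (the 4-(trifluoromethyl)phenyl member's barrier less the hydrogen member's) goes from -2.1 kcal/mol to -2.0 kcal/mol and so moves by 0.1 kcal/mol.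

Across 533 counted pairs of 315 reactions in this class, a single barrier moves by a median of 0.7 kcal/mol, the gap of a pair by a median of 0.2 kcal/mol, signs left aside; eight of ten gaps keep within 0.5 kcal/mol; the order that is called in the gas phase, in 344 pairs, stands in the conductor-like model of toluene in 320, is turned round in none and is too close to call in 24; the count holds this pair too.

For a further pair of this class, the estimate of the gap in the conductor-like model of toluene is the gap in the gas phase, to within 0.5 kcal/mol in eight cases of ten; the barriers themselves move at least twice as far: 0.7 kcal/mol in the median against 0.2 kcal/mol; these numbers are on the change of medium alone, not on how true the continuum model is.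

With 0.1 kcal/mol, the move of this pair's gap lies within the 0.5 kcal/mol that eight of ten keep; and the order stands: the lower barrier is the 4-(trifluoromethyl)phenyl member's in the gas phase and in the conductor-like model of toluene.

How often such an estimate holds was counted on some computed cases of the class; for further cases it may hold less often.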